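The hydrogen member: `C[SiH:9](C)[CH2:8][CH:3]=[O:1]>>C[SiH:9](C)[O:1][CH:3]=[CH2:8]`. The oxazol-2-yl member: `C[SiH:9](C)[CH2:8][C:3](c1ncco1)=[O:1]>>C[SiH:9](C)[O:1][C:3](c1ncco1)=[CH2:8]`. As drawn, from left to right, either reaction is a 1,3-shift of a silyl group from carbon to oxygen.

The one difference between the two reactants is the group on C3: a hydrogen atom in the hydrogen member, an oxazol-2-yl ring in the oxazol-2-yl member. The reactant of the hydrogen member is an aldehyde, with O1 as the carbonyl oxygen on C3. The reactant of the oxazol-2-yl member is a ketone, its carbonyl carbon C3 bonded to the ring. That ring has five members, among them one nitrogen and one oxygen, and it is attached through the carbon between those two. In both reactants C8 is a methylene carbon linking C3 to Si9, and Si9 carries two methyl groups and a hydrogen atom. In both reactions Si9-O1 forms and Si9-C8 breaks. C8-C3 rises to a double bond, and C3-O1 drops to a single bond. C3, the atom that bears the changed group, is an end of neither Si9-O1 nor Si9-C8; it stands next to O1 and to C8, which are. Each product is a silyl enol ether, in which O1 links Si9 to C3 and C8 is a terminal methylene carbon.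

Both media use one set of geometries, optimised in the gas phase; two barriers that lie 1.0 kcal/mol or less apart count as too close to call; the kind of energy and the level stay the same throughout: electronic energy, at B3LYP-D3(BJ)/def2-SVP; a barrier means, for both members, the height above the reactant at its lowest located minimum. For the hydrogen member the barrier in the gas phase is 35.0 kcal/mol, for the oxazol-2-yl member it is 36.8 kcal/mol, a gap of 1.8 kcal/mol with the hydrogen member as the lower. The hydrogen member's barrier stands at 36.0 kcal/mol and the oxazol-2-yl member's at 37.4 kcal/mol in a conductor-like polarizable continuum model of acetonitrile; between the two lies a gap of 1.4 kcal/mol, the hydrogen member being the lower. Going from the gas phase to the conductor-like model of acetonitrile, the barrier of the hydrogen member moves by +1.0 kcal/mol, that of the oxazol-2-yl member by +0.6 kcal/mol; the gap between the two, counted as the oxazol-2-yl member's barrier less the hydrogen member's, changes from +1.8 kcal/mol to +1.4 kcal/mol, by 0.4 kcal/mol. For the 196 pairs counted in this class, which 185 reactions make up, a gap moves by 0.5 kcal/mol in the median where a barrier moves by 0.8 kcal/mol (sizes alone), and by 0.9 kcal/mol or less in eight pairs of ten; among the 127 pairs with a called gap in the gas phase the order is the same in the conductor-like model of acetonitrile for 114, the other way round for none and too close to call for 13; this pair is among those counted. Where a further pair of the class comes in, the gap in the gas phase stands for the gap in the conductor-like model of acetonitrile, give or take 0.9 kcal/mol in eight cases of ten; a single barrier moves further, though by less than twice as much: 0.8 kcal/mol in the median against 0.5 kcal/mol; none of these numbers says how accurate the continuum model is. This pair's gap moves by 0.4 kcal/mol, within the allowance of 0.9 kcal/mol; the hydrogen member has the lower barrier in the gas phase and in the conductor-like model of acetonitrile alike: the order holds.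

How often such an estimate holds was counted on some computed cases of the class; for further cases it may hold less often.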